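Notes on one step, forecast against calculation. The forecaster saw the structures, the bonds that change, the level and the medium. It saw no number of the calculation: no energy, no length, no bond order.

The step as drawn: `C=C/C=C/[c:6]1o[cH:1][cH:4][cH:2]1.C=CC(=O)[CH:3]=[CH2:8]>>C=C/C=C/[C@:6]12O[C@H:1]([CH:4]=[CH:2]1)[C@@H:3](C(=O)C=C)[CH2:8]2`. As drawn, from left to right, this step is a Diels-Alder reaction. Partner A is `C=C/C=C/[c:6]1[cH:2][cH:4][cH:1]o1`, which bears C1, C2, C4 and C6, and partner B is `C=CC(=O)[CH:3]=[CH2:8]`, which bears C3 and C8.

Reading the drawing first. Partner A has a five-membered ring with the oxygen between C1 and C6. C6 carries the butadienyl chain and C1 carries a hydrogen. Partner B is a ketone with a vinyl group on each side of the carbonyl. C3 sits directly on the carbonyl carbon, and C8 is the methylene end of that vinyl group. Two bonds form, C6-C8 and C1-C3. In the ring, C6-C2 and C4-C1 drop to single bonds and C2-C4 rises to a double bond. C8-C3 drops to a single bond. The ring oxygen ends up as the bridge of a bicyclic product.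

The forecaster reasoned that the ring of partner A would act as the diene and that breaking up its ring current would cost something. It reasoned that the chain on C6 should extend the conjugation and help. The forecaster judged that the barrier would come from weighing that cost against that help. The forecaster argued that the ketone should polarize the vinyl group and make C8 the more electrophilic end. It expected the bond to C8 to be the more advanced one at the transition state. It expected C1-C3 to trail, because C3 would be harder to reach and charge would flow preferentially into the terminal position. It expected a central transition state in its degree of bond formation.

Now the calculation. Along the path the bonds change in one stage. The setting, unless another is named: electronic energy, B3LYP-D3(BJ)/def2-SVP, the gas phase, with a barrier measured from the separated molecules. How high is the climb? The saddle point stands at an 18.0 kcal/mol barrier above the separated molecules, in electronic energy at B3LYP-D3(BJ)/def2-SVP in the gas phase. The blind forecast of 19.0 kcal/mol for the barrier in electronic energy above the separated molecules at B3LYP-D3(BJ)/def2-SVP in the gas phase lies 1.0 kcal/mol over the calculated value and counts as a hit.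

Where does that energy go? Reaching the saddle point takes 26.0 kcal/mol of electronic energy to distort partner A into its transition-state shape at B3LYP-D3(BJ)/def2-SVP in the gas phase. Partner B needs 14.1 kcal/mol of electronic energy to distort partner B into its transition-state shape at B3LYP-D3(BJ)/def2-SVP in the gas phase. Once distorted, the two partners meet with an electronic interaction energy of -22.2 kcal/mol between the two distorted partners at the transition state at B3LYP-D3(BJ)/def2-SVP in the gas phase. Past the saddle point, the step closes with a reaction energy of -3.1 kcal/mol between the separate, relaxed molecules of the two sides, in electronic energy at B3LYP-D3(BJ)/def2-SVP in the gas phase.

Next, the orbitals of the separate partners. Partner A brings the HOMO of partner A at -5.5 eV and the LUMO of partner A at -1.5 eV. Partner B brings the HOMO of partner B at -7.0 eV and the LUMO of partner B at -2.3 eV. The gap from the HOMO of partner A to the LUMO of partner B, 3.2 eV, is smaller than the gap from the HOMO of partner B to the LUMO of partner A, 5.5 eV.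

On to the geometry. At the transition state the reacting atoms form a ring of six atoms; the approach is exo, and the ketone's carbonyl group is s-cis to the reacting C8-C3 double bond. The optimised saddle point has C6-C8 measuring 1.95 Å at the transition state. The forecast of 2.20 Å for C6-C8 is 0.25 Å longer than the calculated value. The other new bond comes with C1-C3 measuring 2.22 Å. The forecast of 2.45 Å for C1-C3 is 0.23 Å longer than the calculated value. The path ends with C6-C8 measuring 1.58 Å at the product end of the path and C1-C3 measuring 1.59 Å.

Then the electrons. The bond orders are of Wiberg's kind, in the IAO basis and the charges are IAO charges. The new bonds stand at a bond order of 0.54 for C6-C8 at the transition state and a bond order of 0.37 for C1-C3. Around the ring of partner A, the saddle point has a bond order of 1.62 for C2-C4, a bond order of 1.16 for C6-C2 and a bond order of 1.26 for C4-C1. The vinyl bond of partner B carries a bond order of 1.33 for C8-C3. Between the partners, partner A has given up 0.16 e of charge at the transition state, and partner B has taken up 0.16 e of charge at the transition state.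

How far along is the saddle point? C6-C8 has covered 58% of the way to its product bond order at the transition state, and C1-C3 has covered 40% of the way to its product bond order. The two forming bonds have made 49% of their change in bond order on average. The blind forecast that the transition state would be central holds: the saddle point is central. On the same geometries the more reliable ωB97M-V/def2-TZVP gives this step a reaction energy of -10.3 kcal/mol.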